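Which way round does `C#[N+][S-]` add across the double bond of `CC(C)=Cc1ccc(Br)cc1`, and what does the calculation give for each orientation?

Start with the groups on the reacting atoms. In `[CH:1]#[N+:4][S-:7]` the atoms form a chain: C1 carries one hydrogen and is triple-bonded to N4, N4 bears the formal positive charge, and S7 at the other end bears the formal negative charge. In `C[C:9](C)=[CH:3]c1ccc(Br)cc1` the double bond joins C9 and C3. C9 carries two methyl groups. C3 carries one hydrogen and the bromophenyl ring, with bromine para to the point of attachment.

C1 and S7 are the two ends that can bond, and C9 and C3 are the two carbons they can reach. Either pairing gives a five-membered ring holding sulfur and nitrogen side by side. On the methyl-bearing carbon at sulfur path, C1-C3 and S7-C9 form, and the product is `C[C:9]1(C)[S:7][N:4]=[CH:1][C@H:3]1c1ccc(Br)cc1`: the carbon with the two methyl groups is bonded to S7, and C3 with its aryl ring is bonded to C1. On the methyl-bearing carbon at carbon path, C1-C9 and S7-C3 form, and the product is `C[C:9]1(C)[CH:1]=[N:4][S:7][C@@H:3]1c1ccc(Br)cc1`: the carbon with the two methyl groups is bonded to C1, and C3 with its aryl ring is bonded to S7.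

From the structures alone, one would expect the two methyl groups to carry the argument. The forecaster reasoned that a short carbon-carbon bond to C9 would force those methyl groups close to the incoming C1. The forecaster argued that a bond from S7 to C9 would be much longer. It reasoned that this length would keep the methyl groups away from the rest of the partner. The forecaster thought that sulfur would accept a heavily substituted carbon well. It thought that C1, the small end, would sit easily beside the flat aryl ring on C3. The forecaster judged that the methyl groups and the aryl ring would pull in opposite electronic directions and that this would leave no clear electronic objection. The forecaster reasoned that the aryl ring could stabilise partial charge or radical character at C3. The forecaster expected that the methyl-bearing carbon at sulfur path would have the lower barrier, by a moderate margin.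

Barriers are counted from the separated molecules; unless something else is named they are given in electronic energy, in the gas phase, at ωB97M-V/def2-TZVP//B3LYP-D3(BJ)/def2-SVP. For the order of the two paths, the blind forecast that the methyl-bearing carbon at sulfur path would have the lower barrier holds: the barrier in electronic energy above the separated molecules at ωB97M-V/def2-TZVP//B3LYP-D3(BJ)/def2-SVP in the gas phase on the methyl-bearing carbon at sulfur path, 10.0 kcal/mol, is lower than that on the methyl-bearing carbon at carbon path, 12.0 kcal/mol. The blind forecast of 3.0 kcal/mol for the gap by which the methyl-bearing carbon at sulfur path would lie below the other, both barriers taken in electronic energy above the separated molecules at ωB97M-V/def2-TZVP//B3LYP-D3(BJ)/def2-SVP in the gas phase, came out 1.0 kcal/mol too large, which counts as a hit.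

The methyl-bearing carbon at sulfur path is favoured over the methyl-bearing carbon at carbon path, of the paths computed: the barrier in electronic energy above the separated molecules at ωB97M-V/def2-TZVP//B3LYP-D3(BJ)/def2-SVP in the gas phase of the methyl-bearing carbon at sulfur path lies 2.0 kcal/mol below that of the methyl-bearing carbon at carbon path.

What do the two saddle points look like? One has 2.21 Å for C1-C3 and 2.86 Å for S7-C9 at the transition state of the methyl-bearing carbon at sulfur path, and the other has 2.19 Å for C1-C9 and 2.96 Å for S7-C3 at the transition state of the methyl-bearing carbon at carbon path. By bond order is meant the Wiberg bond order in the IAO basis, at B3LYP-D3(BJ)/def2-SVP. C1-C3 has made 30% of its change in bond order at the transition state of the methyl-bearing carbon at sulfur path, and S7-C9 has made 23% of its change in bond order. C1-C9 has made 30% of its change in bond order at the transition state of the methyl-bearing carbon at carbon path, and S7-C3 has made 21% of its change in bond order. The transition state is early in both paths.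

The paths end at the two ring products. The reaction energy in electronic energy between the separate, relaxed molecules of the two sides at ωB97M-V/def2-TZVP//B3LYP-D3(BJ)/def2-SVP in the gas phase on the methyl-bearing carbon at carbon path, -51.2 kcal/mol, and that on the methyl-bearing carbon at sulfur path, -51.6 kcal/mol, are about the same.

One further comparison concerns the method of the optimised geometries: the barrier in electronic energy above the separated molecules at B3LYP-D3(BJ)/def2-SVP in the gas phase on the methyl-bearing carbon at carbon path, 6.1 kcal/mol, and that on the methyl-bearing carbon at sulfur path, 5.2 kcal/mol, are about the same.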